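Question: for the ring closure of `N[C:1](=[O:4])C[C:6](=O)[OH:9]` to `NC1(O)CC(=O)O1`, how high is the barrier at each of the levels applied to one set of optimised structures, and by how much does each of the other levels differ from the level of the geometries?

Answer. At the saddle point the reacting atoms C1, O4, C6 and O9 form a ring of four atoms. The labelled reaction is `N[C:1](C[C:6](=O)[OH:9])=[O:4]>>N[C:1]1([OH:9])C[C:6](=O)[O:4]1`. In the reactant, C1 is the amide carbon and carries the double bond to O4. C6 is the acid carbon and carries the hydroxyl oxygen O9. A methylene group links C1 and C6. In the product, O9 sits with its hydrogen on C1, and O4 bridges C1 and C6. Read off the drawn structures, C1-O9 forms, C6-O4 forms and C6-O9 breaks, while C1-O4 drops to a single bond. The hydroxyl group thus moves from the acid carbon to the amide carbon, and the amide oxygen takes its place on the acid carbon.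

The saddle point and the minima on both sides were optimised at B3LYP-D3(BJ)/def2-SVP; every other level enters as a single point on those structures. What does the exchange of the two oxygen atoms cost, and what does each level say about it? On the convention, energies are given in electronic energy at B3LYP-D3(BJ)/def2-SVP in the gas phase, unless something else is named, and a barrier is counted from the minimum at the reactant end of the path.

For the barrier itself, keeping the structures of the saddle point and of the minima on both sides as B3LYP-D3(BJ)/def2-SVP gave them, the barrier in electronic energy above the minimum at the reactant end of the path in the gas phase is 77.9 kcal/mol at B3LYP-D3(BJ)/def2-SVP, 78.3 kcal/mol at B3LYP/def2-SVP and 76.0 kcal/mol at ωB97M-V/def2-TZVP.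

The reaction energies come next. The level of the geometries yields a 28.3 kcal/mol reaction energy in electronic energy between the minima at the two ends of the path at B3LYP-D3(BJ)/def2-SVP in the gas phase. The second level has a 28.3 kcal/mol reaction energy in electronic energy between the minima at the two ends of the path at B3LYP/def2-SVP//B3LYP-D3(BJ)/def2-SVP in the gas phase. The third level has a 24.3 kcal/mol reaction energy in electronic energy between the minima at the two ends of the path at ωB97M-V/def2-TZVP//B3LYP-D3(BJ)/def2-SVP in the gas phase.

Now the shifts against the level of the geometries, in the same order of levels. For the second level, in electronic energy in the gas phase, the change from B3LYP-D3(BJ)/def2-SVP to B3LYP/def2-SVP//B3LYP-D3(BJ)/def2-SVP moves the barrier, counted from the minimum at the reactant end of the path, by 0.4 kcal/mol, which counts as about the same. For the third level, in electronic energy in the gas phase, the change from B3LYP-D3(BJ)/def2-SVP to ωB97M-V/def2-TZVP//B3LYP-D3(BJ)/def2-SVP lowers the barrier, counted from the minimum at the reactant end of the path, by 1.9 kcal/mol.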